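In the reactant `C[CH2:6][S:1][S@@:7](=[O:9])Cc1ccccc1`, an ethyl group sits on S1 through C6, and S1 is bonded to S7, which bears a benzyl group and the oxygen O9. C6 carries a methyl group and the hydrogen H6. The reaction as drawn is `C[CH2:6][S:1][S@:7](Cc1ccccc1)=[O:9]>>C[CH:6]=[S:1].c1ccc(C[S:7][OH:9])cc1`. In this step the H6-O9 bond forms, while H6-C6 and S1-S7 break. C6-S1 rises to a double bond, and S7-O9 drops to a single bond. The reacting atoms form a ring of five atoms at the transition state. As drawn, from left to right, this step is a syn elimination of a thiosulfinate over five centres, giving a thiocarbonyl compound and a sulfenic acid.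

The forecaster reasoned that S1-S7 would be long and weak and that its cleavage would cost little. The forecaster reasoned that O9 would act as a reasonably good internal base. It expected the transfer of H6 to be the main cost because nothing beyond the neighbouring sulfur would activate the hydrogen on C6. The forecaster judged that the barrier should lie beneath that of a simple sulfoxide elimination. For the whole step, the forecaster reasoned that the new carbon-sulfur pi bond would be poor and that the sulfur-oxygen bond would lose its partial double-bond character. It expected the step to be uphill in electronic energy.

The setting, unless another is named: electronic energy, ωB97M-V/def2-TZVP//B3LYP-D3(BJ)/def2-SVP, the gas phase, with a barrier measured from the reactant at its lowest located minimum. The calculation gives a barrier of 29.8 kcal/mol above the reactant at its lowest located minimum, in electronic energy at ωB97M-V/def2-TZVP//B3LYP-D3(BJ)/def2-SVP in the gas phase. Concerning the height of this climb, the blind forecast of 28.0 kcal/mol for the barrier in electronic energy above the reactant at its lowest located minimum at ωB97M-V/def2-TZVP//B3LYP-D3(BJ)/def2-SVP in the gas phase was 1.8 kcal/mol too low, which counts as a hit.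

The same saddle point can be quoted in other kinds of energy. Zero-point energy comes into play with a barrier of 26.1 kcal/mol above the reactant at its lowest located minimum, in electronic energy with zero-point energy at ωB97M-V/def2-TZVP//B3LYP-D3(BJ)/def2-SVP in the gas phase. Enthalpy brings a barrier of 25.8 kcal/mol above the reactant at its lowest located minimum, in enthalpy at ωB97M-V/def2-TZVP//B3LYP-D3(BJ)/def2-SVP in the gas phase. The free energy stands as a barrier of 26.5 kcal/mol above the reactant at its lowest located minimum, in free energy (harmonic, 1 atm) at ωB97M-V/def2-TZVP//B3LYP-D3(BJ)/def2-SVP in the gas phase. The other standard state has a barrier of 26.5 kcal/mol above the reactant at its lowest located minimum, in free energy (harmonic, 1 M) at ωB97M-V/def2-TZVP//B3LYP-D3(BJ)/def2-SVP in the gas phase. The treatment of low modes after Grimme places the entropy of each vibration between that of a harmonic oscillator and that of a free rotor, closer to the rotor the softer the vibration, while zero-point energy and enthalpy stay harmonic. This treatment yields a barrier of 26.3 kcal/mol above the reactant at its lowest located minimum, in free energy (low modes after Grimme, 1 atm) at ωB97M-V/def2-TZVP//B3LYP-D3(BJ)/def2-SVP in the gas phase. Its counterpart on the other standard state is a barrier of 26.3 kcal/mol above the reactant at its lowest located minimum, in free energy (low modes after Grimme, 1 M) at ωB97M-V/def2-TZVP//B3LYP-D3(BJ)/def2-SVP in the gas phase.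

The level of theory is the next thing to vary. Keeping the structures of the saddle point and of the minima on both sides as B3LYP-D3(BJ)/def2-SVP gave them, the barrier in electronic energy above the reactant at its lowest located minimum in the gas phase is 18.1 kcal/mol at B3LYP-D3(BJ)/def2-SVP, 22.5 kcal/mol at B3LYP/6-31G(d), 22.4 kcal/mol at M06-2X/6-311+G(d,p), 30.4 kcal/mol at ωB97X-D/def2-TZVP and 29.8 kcal/mol at ωB97M-V/def2-TZVP. Against the level of the geometries, going from B3LYP-D3(BJ)/def2-SVP to B3LYP/6-31G(d)//B3LYP-D3(BJ)/def2-SVP, in electronic energy in the gas phase, raises the barrier, counted from the reactant at its lowest located minimum, by 4.4 kcal/mol. Likewise, going from B3LYP-D3(BJ)/def2-SVP to M06-2X/6-311+G(d,p)//B3LYP-D3(BJ)/def2-SVP, in electronic energy in the gas phase, raises the barrier, counted from the reactant at its lowest located minimum, by 4.3 kcal/mol. Finally, going from B3LYP-D3(BJ)/def2-SVP to ωB97X-D/def2-TZVP//B3LYP-D3(BJ)/def2-SVP, in electronic energy in the gas phase, raises the barrier, counted from the reactant at its lowest located minimum, by 12.3 kcal/mol.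

The step leads to the products on an energy scale of its own. The path has a reaction energy that comes to 16.4 kcal/mol between the minima at the two ends of the path, in electronic energy at ωB97M-V/def2-TZVP//B3LYP-D3(BJ)/def2-SVP in the gas phase. The same path has a reaction energy that comes to 9.0 kcal/mol between the minima at the two ends of the path, in electronic energy at B3LYP-D3(BJ)/def2-SVP in the gas phase. The step also has a reaction energy that comes to 21.3 kcal/mol between the separate, relaxed molecules of the two sides, in electronic energy at ωB97M-V/def2-TZVP//B3LYP-D3(BJ)/def2-SVP in the gas phase. The blind forecast of 17.0 kcal/mol for the reaction energy in electronic energy between the separate, relaxed molecules of the two sides at ωB97M-V/def2-TZVP//B3LYP-D3(BJ)/def2-SVP in the gas phase was 4.3 kcal/mol too low.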